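In `O=[C:6]=[C:5](Cl)Cl.C[C:1]#[CH:2]>>C[C:1]1=[CH:2][C:5](Cl)(Cl)[C:6]1=O` two bonds have to be made, C5-C2 and C6-C1, while C5-C6 drops to a single bond and C1-C2 gives up one of its three bonds to stand as a double bond. As drawn, from left to right, this step is a [2+2] cycloaddition of a ketene with an alkyne to a cyclobutenone. The ketene `O=[C:6]=[C:5](Cl)Cl` is dichloroketene, with C6 as its carbonyl carbon and two chlorine atoms on C5. The alkyne `[CH:2]#[C:1]C` is propyne, a terminal alkyne with a methyl group on C1 and a hydrogen on C2. The product `C[C:1]1=[CH:2][C:5](Cl)(Cl)[C:6]1=O` is one molecule with a four-membered ring of carbon atoms. The two ends of the alkyne differ, and the drawing pairs them in one way: the methyl-bearing C1 is joined to the carbonyl carbon C6, and the hydrogen-bearing C2 to the dichlorinated C5. With the new bond to C2 in place, C5 has four single bonds, two of them to chlorine. Each reaction energy is the difference between the separate, relaxed molecules of the two sides: what the product side has, less what the reactant side has; in this class two molecules become one; the geometries, the harmonic frequencies and the energies all come from one level, B3LYP-D3(BJ)/def2-SVP in the gas phase; each species counts as an ideal gas at 1 atm, 298.15 K. The correction of this step is +15.0 kcal/mol: its reaction energy is -57.0 kcal/mol in electronic energy and -42.0 kcal/mol in free energy. Two molecules end as one, so free motion has turned into vibration: the entropy term alone comes to +12.4 kcal/mol; beside the entropy term stands +2.6 kcal/mol of zero-point energy and thermal enthalpy. Across all classes, over 22,021 computed steps in which two molecules become one (none larger than 28 non-hydrogen atoms), around a median of +18.1 kcal/mol, four in five of the corrections lie from +16.1 kcal/mol to +19.7 kcal/mol; without a class to go by, the estimate is the electronic reaction energy plus 18.1 kcal/mol, give or take 2.0 kcal/mol. That count is mostly of cycloadditions, though, and a whole class of any kind can lie outside its margin, often at about 15 kcal/mol. Counting this class alone, 76 steps give a median correction of +15.9 kcal/mol, four in five between +15.0 kcal/mol and +17.3 kcal/mol; the step told here stands at the lower end of that range. Knowing the class sharpens the estimate: add 15.9 kcal/mol to the electronic reaction energy of a further step to reach the one in free energy, margin 1.4 kcal/mol, that range's farthest reach from its median; a margin here is on the correction alone, not on the reaction energy's own accuracy. For this step the count of molecules alone leads to -38.9 kcal/mol, the calculation to -42.0 kcal/mol: a gap of 3.1 kcal/mol, outside the count's margin of 2.0 kcal/mol. By the class's median, -57.0 kcal/mol plus 15.9 kcal/mol, the estimate for this step is -41.1 kcal/mol: a gap of 0.9 kcal/mol to the computed -42.0 kcal/mol, inside the class's margin of 1.4 kcal/mol; on this step the class's rule is the closer of the two.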